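In `C=C(C(=O)NC)/[CH:1]=[CH:2]\[CH:7]=[CH:8]/[CH3:6]>>C=C(C(=O)NC)[CH2:1]/[CH:2]=[CH:7]\[CH:8]=[CH2:6]`, H6-C1 forms and H6-C6 breaks. C6 begins as a methyl carbon with three hydrogens and ends as a methylene end with two; C1 begins with one hydrogen and ends with two. Between these two carbons lie C8, C7 and C2, and the hydrogen passes from one end of this five-carbon chain to the other. C1 also carries the carbon that bears the amide group and a terminal methylene, and that part of the molecule keeps its drawn bonds. The drawn double bonds change places along the chain: C6-C8 rises to a double bond, C7-C2 rises to a double bond, C8-C7 drops to a single bond and C2-C1 drops to a single bond. The step drawn here, read from left to right, is a [1,5]-sigmatropic hydrogen shift.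

The saddle point and the minima on both sides were optimised at B3LYP-D3(BJ)/def2-SVP; each other level is a single point on those geometries. How high does the saddle point lie above the reactant? What does each other level do to that height? And what energy separates reactant and product at each level? For what comes now, unless something else is named, barriers are counted from the reactant at its lowest located minimum and given in electronic energy, in the gas phase, at B3LYP-D3(BJ)/def2-SVP.

The shifts come ahead of the barriers themselves. The dispersion term, taken on its own, is the opening case: at B3LYP-D3(BJ)/def2-SVP, in electronic energy, the D3(BJ) dispersion term lowers the barrier, counted from the reactant at its lowest located minimum, by 1.6 kcal/mol. Keeping the basis set, the next single point brings a shift of its own: set against B3LYP-D3(BJ)/def2-SVP, PBE0-D3(BJ)/def2-SVP//B3LYP-D3(BJ)/def2-SVP lowers the barrier, counted from the reactant at its lowest located minimum, by 1.7 kcal/mol; both barriers are in electronic energy in the gas phase. Another single point in that basis set has its own entry: set against B3LYP-D3(BJ)/def2-SVP, ωB97X-D/def2-SVP//B3LYP-D3(BJ)/def2-SVP raises the barrier, counted from the reactant at its lowest located minimum, by 1.3 kcal/mol; both barriers are in electronic energy in the gas phase. The last single point also changes the basis set: set against B3LYP-D3(BJ)/def2-SVP, M06-2X/def2-TZVP//B3LYP-D3(BJ)/def2-SVP raises the barrier, counted from the reactant at its lowest located minimum, by 2.8 kcal/mol; both barriers are in electronic energy in the gas phase.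

Now the barriers, in the same order of levels. The optimised saddle point carries a barrier that comes to 38.1 kcal/mol above the reactant at its lowest located minimum, in electronic energy at B3LYP-D3(BJ)/def2-SVP in the gas phase. With the dispersion term taken out, the calculation gives a barrier that comes to 39.7 kcal/mol above the reactant at its lowest located minimum, in electronic energy at B3LYP/def2-SVP//B3LYP-D3(BJ)/def2-SVP in the gas phase. The next entry in the order is a barrier that comes to 36.4 kcal/mol above the reactant at its lowest located minimum, in electronic energy at PBE0-D3(BJ)/def2-SVP//B3LYP-D3(BJ)/def2-SVP in the gas phase. Then comes a barrier that comes to 39.4 kcal/mol above the reactant at its lowest located minimum, in electronic energy at ωB97X-D/def2-SVP//B3LYP-D3(BJ)/def2-SVP in the gas phase. The order closes with a barrier that comes to 40.9 kcal/mol above the reactant at its lowest located minimum, in electronic energy at M06-2X/def2-TZVP//B3LYP-D3(BJ)/def2-SVP in the gas phase.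

The same order serves for the two ends of the hydrogen's path. The optimised minima carry a 3.4 kcal/mol reaction energy between the reactant and the product, each at its lowest located minimum, in electronic energy at B3LYP-D3(BJ)/def2-SVP in the gas phase. With the dispersion term taken out comes a 3.1 kcal/mol reaction energy between the reactant and the product, each at its lowest located minimum, in electronic energy at B3LYP/def2-SVP//B3LYP-D3(BJ)/def2-SVP in the gas phase. Next stands a 3.8 kcal/mol reaction energy between the reactant and the product, each at its lowest located minimum, in electronic energy at PBE0-D3(BJ)/def2-SVP//B3LYP-D3(BJ)/def2-SVP in the gas phase. Then follows a 2.7 kcal/mol reaction energy between the reactant and the product, each at its lowest located minimum, in electronic energy at ωB97X-D/def2-SVP//B3LYP-D3(BJ)/def2-SVP in the gas phase. Last in the order stands a 2.6 kcal/mol reaction energy between the reactant and the product, each at its lowest located minimum, in electronic energy at M06-2X/def2-TZVP//B3LYP-D3(BJ)/def2-SVP in the gas phase.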